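In `C[C:1](=[O:8])/[CH:5]=[C:2](/C1CC1)[CH3:4]>>C/[C:1]([OH:8])=[CH:5]/[C:2](C1CC1)=[CH2:4]`, a methyl group sits on the carbonyl carbon C1, and a cyclopropyl group sits on C2, which also bears the methyl carbon C4. The step drawn here, read from left to right, is a [1,5] sigmatropic shift of hydrogen from a methyl group, cis to the carbonyl group, to the oxygen of an enone or enal, giving a dienol. The reactant `C[C:1](=[O:8])/[CH:5]=[C:2](\[CH3:4])C1CC1` is the enone, with a chain of five atoms, O8, C1, C5, C2 and C4, running from the carbonyl oxygen to the methyl carbon that holds H4. The product `[CH2:4]=[C:2](/[CH:5]=[C:1](/C)[OH:8])C1CC1` is the dienol, with a hydroxyl group on C1 and a methylene end at C4. On the product side the O8-H4 bond is new and the C4-H4 bond is gone. Along the chain, C1-O8 drops to a single bond, C1-C5 rises to a double bond, C2-C5 drops to a single bond and C4-C2 rises to a double bond. C4 holds three hydrogens in the reactant and two in the product, and O8 holds none in the reactant and one in the product.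

Energies, geometries and harmonic frequencies alike come from B3LYP-D3(BJ)/def2-SVP, gas phase; each reaction energy is the difference between the reactant and the product, each at its lowest located minimum: what the product side has, less what the reactant side has; throughout this class one molecule becomes another; free energies are for ideal gases at 298.15 K, each species at 1 atm. This step has an electronic reaction energy of 11.3 kcal/mol; in free energy it stands at 12.9 kcal/mol: a correction of +1.6 kcal/mol. +1.1 kcal/mol is the entropy term by itself: with the count of molecules unchanged, translation carries over and rotation nearly so; beside the entropy term stands +0.5 kcal/mol of zero-point energy and thermal enthalpy. For the 14,077 computed steps of whatever class in which one molecule becomes another, the largest with 26 non-hydrogen atoms, the median of the corrections is 0.0 kcal/mol and four in five fall between -1.7 kcal/mol and +2.8 kcal/mol; a step of an unknown class can go by its electronic reaction energy alone, give or take 2.8 kcal/mol. Narrowed to this class (153 counted steps) the median correction is +1.3 kcal/mol and four in five fall between +0.9 kcal/mol and +1.9 kcal/mol; this step's own correction lies inside that range. The finer rule puts the reaction energy in free energy of a further step of the class at its electronic reaction energy plus 1.3 kcal/mol, margin 0.6 kcal/mol, that range's farthest reach from its median; both margins are on the correction between the two kinds of energy, neither on the level's own error. Here the rule by the count of molecules leaves 11.3 kcal/mol as it stands, and the calculation gives 12.9 kcal/mol: a gap of 1.6 kcal/mol, inside that rule's margin of 2.8 kcal/mol. By the class's median, 11.3 kcal/mol plus 1.3 kcal/mol, the estimate for this step is 12.6 kcal/mol: a gap of 0.3 kcal/mol to the computed 12.9 kcal/mol, inside the class's margin of 0.6 kcal/mol; of the two the class's rule lands nearer.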